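In `C[CH2:8][CH2:7][OH:4].CC(C)[CH:5]=[O:3]>>[O:4]=[CH2:7].CC(C)[CH:5]([OH:3])[CH2:8]C`, two bonds have to form, C5-C8 and O3-H4, and two have to break, C7-C8 and O4-H4. C7-O4 rises to a double bond, and C5-O3 drops to a single bond. All of these changes belong to the same step. Read from the drawn structures, C5 is the aldehyde carbon and carries the isopropyl group on both sides of the equation. C7 carries O4 in the alcohol and stays bonded to it in the formaldehyde that leaves. C8, with its methyl group, ends up on C5, and H4 ends up on O3, so the aldehyde becomes a secondary alcohol. The saddle point and the minima on both sides were optimised at B3LYP-D3(BJ)/def2-SVP in gas phase. At the saddle point the reacting atoms C5, C8, C7, O4, H4 and O3 form a ring of six atoms. Every other level named here is a single-point energy on those structures. How high is the barrier to this exchange, and how far does the number differ from one level to another? What reaction energy belongs to each level? What follows is electronic energy at B3LYP-D3(BJ)/def2-SVP in the gas phase wherever nothing else is named, with each barrier counted from the separated molecules. For the saddle point, the calculation gives a 61.6 kcal/mol barrier in electronic energy above the separated molecules at B3LYP-D3(BJ)/def2-SVP in the gas phase. The two sides of the equation are separated by a 6.3 kcal/mol reaction energy in electronic energy between the separate, relaxed molecules of the two sides at B3LYP-D3(BJ)/def2-SVP in the gas phase.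

Next comes B3LYP/def2-SVP, which leaves out the dispersion term and keeps the basis set. This single point yields a 69.6 kcal/mol barrier in electronic energy above the separated molecules at B3LYP/def2-SVP//B3LYP-D3(BJ)/def2-SVP in the gas phase. For the reaction it yields an 8.4 kcal/mol reaction energy in electronic energy between the separate, relaxed molecules of the two sides at B3LYP/def2-SVP//B3LYP-D3(BJ)/def2-SVP in the gas phase. What part does the dispersion term play in the barrier? At B3LYP-D3(BJ)/def2-SVP, in electronic energy, the D3(BJ) dispersion term lowers the barrier, counted from the separated molecules, by 8.0 kcal/mol.

Two levels remain, with one basis set between them and a different functional each. What does M06-2X/def2-TZVP make of this saddle point? The answer is a 68.3 kcal/mol barrier in electronic energy above the separated molecules at M06-2X/def2-TZVP//B3LYP-D3(BJ)/def2-SVP in the gas phase, and the reaction comes out with a 5.9 kcal/mol reaction energy in electronic energy between the separate, relaxed molecules of the two sides at M06-2X/def2-TZVP//B3LYP-D3(BJ)/def2-SVP in the gas phase. Set against B3LYP-D3(BJ)/def2-SVP, M06-2X/def2-TZVP//B3LYP-D3(BJ)/def2-SVP raises the barrier, counted from the separated molecules, by 6.7 kcal/mol, both in electronic energy in the gas phase. The last single point, with ωB97M-V/def2-TZVP, returns a 70.0 kcal/mol barrier in electronic energy above the separated molecules at ωB97M-V/def2-TZVP//B3LYP-D3(BJ)/def2-SVP in the gas phase. For the two sides of the equation it returns a 5.6 kcal/mol reaction energy in electronic energy between the separate, relaxed molecules of the two sides at ωB97M-V/def2-TZVP//B3LYP-D3(BJ)/def2-SVP in the gas phase. Set against B3LYP-D3(BJ)/def2-SVP, ωB97M-V/def2-TZVP//B3LYP-D3(BJ)/def2-SVP raises the barrier, counted from the separated molecules, by 8.4 kcal/mol, both in electronic energy in the gas phase.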